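Question: follow the ring closure of `C=CC(C)=C(N)N` to `CC1=CCC1(N)N` along its path, and say where the transition state lies and how high the barrier is.

Answer. The labelled reaction is `C[C:9]([CH:7]=[CH2:1])=[C:2](N)N>>C[C:9]1=[CH:7][CH2:1][C:2]1(N)N`. In the reactant four carbon atoms stand in a chain: C1, C7, C9 and C2. C1 is an unsubstituted methylene end. C7 carries one hydrogen atom. C9 carries a methyl group. C2, the other end of the chain, carries two amino groups. As drawn, the chain holds two double bonds with a single bond between them.

In the product C1 and C2 are joined, so a ring of four carbon atoms has closed. The bond C2-C1 forms. The bond C2-C9 drops to a single bond, and so does C7-C1. The bond C9-C7 rises to a double bond. The two amino groups stay on C2, which now has four single bonds, and the methyl group stays on C9, which is now part of the ring's double bond. The reacting atoms at the transition state form this same ring of four.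

Three things are open. How do C1 and C2 stand at the two ends of the stretch in which the bonds change? Where in that stretch does the transition state lie? How high is the barrier?

Two conventions come in here. For everything that follows, bond orders are Wiberg bond orders in the IAO basis. As for the energies, energies are given in electronic energy at B3LYP-D3(BJ)/def2-SVP in the gas phase, unless something else is named, and a barrier is counted from the minimum at the reactant end of the path.

The walk begins at the reactant end, and the thing to look at is the distance between the methylene carbon C1 and the diamino carbon C2. The calculation gives that at 1% of the stretch of the path in which the bonds change the electronic energy at B3LYP-D3(BJ)/def2-SVP in the gas phase is 27.8 kcal/mol above the minimum at the reactant end of the path, with C2-C1 at 2.61 Å (bond order 0.12).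

The next thing to look at is the top of the profile, again with the same pair of atoms in view. According to the calculation, the transition state lies at 50% of the stretch of the path in which the bonds change, and at 50% of the stretch of the path in which the bonds change the electronic energy at B3LYP-D3(BJ)/def2-SVP in the gas phase is 43.1 kcal/mol above the minimum at the reactant end of the path, with C2-C1 at 2.18 Å (bond order 0.49). For the new bond by itself, the calculation finds that C2-C1 is half changed at 51% of the stretch of the path in which the bonds change. By the same measure, judged by how far the bond changes have come, the transition state is central. Does the profile hold a second feature on the way? In the calculation, the path has a single stage.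

Beyond the top, the point to inspect is the product end of the stretch, where C1 and C2 are ring neighbours. The calculation gives that at 96% of the stretch of the path in which the bonds change the electronic energy at B3LYP-D3(BJ)/def2-SVP in the gas phase is 26.9 kcal/mol above the minimum at the reactant end of the path, with C2-C1 at 1.73 Å (bond order 0.87).

There remains the height. The path's own profile yields a barrier of 43.1 kcal/mol in electronic energy above the minimum at the reactant end of the path at B3LYP-D3(BJ)/def2-SVP in the gas phase. A single-point energy on the same geometries yields a barrier of 43.0 kcal/mol in electronic energy above the minimum at the reactant end of the path at ωB97M-V/def2-TZVP//B3LYP-D3(BJ)/def2-SVP in the gas phase.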